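I start with the bonds. The reaction is `COC[C:1]#[N+:8][N-:2]/[CH:9]=[CH:3]/C>>COC[C:1]1=[N:8][N:2]=[CH:9][C@H:3]1C`. One bond has to be made: C1-C3. It is the new bond, and it closes the ring. What has to be broken? As drawn, nothing breaks outright. Other bonds change their drawn order instead, so I go through the chain atom by atom.

C1 carries the methoxymethyl group, and on the left it is triply bonded to N8. On the right C1-N8 is drawn double. N8 bears the plus charge on the left, and N2 bears the minus charge. N2 is joined to C9 by a single bond on the left. N2-C9 rises to a double bond. C9 and C3 are the two vinyl carbons, and C3 carries the methyl group. C9-C3 drops to a single bond. N2-N8 is drawn single on both sides. On the left C1 has two neighbours, N8 and the methylene carbon. On the right it has three, with C3 added. C3 becomes a stereocentre on the right, and the formal charges are gone there. The five atoms of the chain are C1, N8, N2, C9 and C3. The product has a five-membered ring.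

The step drawn here, read from left to right, is a 1,5-electrocyclisation of an N-vinyl nitrile imine.

Numbers come next, and I fix what they mean. What follows is electronic energy at B3LYP-D3(BJ)/def2-SVP in the gas phase, with each barrier counted from the minimum at the reactant end of the path, wherever nothing else is named. Bond orders are Wiberg bond orders in the IAO basis and charges are IAO charges.

The bond to watch is C1-C3, so I go to it directly. I look at C1 and C3 here: 4% into the stretch of the path in which the bonds change, the electronic energy at B3LYP-D3(BJ)/def2-SVP in the gas phase stands at 13.7 kcal/mol above the minimum at the reactant end of the path; C1-C3 is 2.65 Å long (bond order 0.15).

I take the saddle point next. Where does the transition state lie? The transition state lies at 30% of the stretch of the path in which the bonds change.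

I want its height now. How high is the barrier? The step has a barrier that comes to 16.6 kcal/mol above the minimum at the reactant end of the path, in electronic energy at B3LYP-D3(BJ)/def2-SVP in the gas phase. Beside it stands a barrier that comes to 13.2 kcal/mol above the minimum at the reactant end of the path, in electronic energy at ωB97M-V/def2-TZVP//B3LYP-D3(BJ)/def2-SVP in the gas phase.

The forming bond is C1-C3, and I want its place at that saddle point. How far has it come there? At the transition state the forming bond stands at 25% of its change in bond order; under 40% counts as early and over 60% as late, so it is early; the per cent of the stretch measures something else, the place on the way. Along the path the bonds change in one stage.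

Now the middle of the change. At what point of the stretch has C1-C3 made half of its change? C1-C3 has made half of its change by 49% of the stretch of the path in which the bonds change.

One point is left to read, and the atoms to check are again C1 and C3. I look at C1-C3 here: 74% into the stretch of the path in which the bonds change, the electronic energy at B3LYP-D3(BJ)/def2-SVP in the gas phase stands at 0.1 kcal/mol above the minimum at the reactant end of the path; C1-C3 is 1.89 Å long (bond order 0.79). From the point at 74% of that stretch the energy has 36.4 kcal/mol yet to fall to the minimum at the product end of the path. I close on a reaction energy of -36.3 kcal/mol between the minima at the two ends of the path, in electronic energy at B3LYP-D3(BJ)/def2-SVP in the gas phase. B3LYP-D3(BJ)/def2-SVP puts this step's reaction energy too high: on the same geometries ωB97M-V/def2-TZVP gives -48.6 kcal/mol.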